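One group separates the two reactions. In `[CH:6]#[N+:5][O-:1]` the carbon C6 bears a hydrogen, and in `C=CC#[N+][O-]` the same carbon bears a vinyl group. The partner in both reactions is `C/C=N/C`, and nothing else is changed.

Where does that group sit relative to the reacting atoms? The hydrogen member runs as `[CH:6]#[N+:5][O-:1].C/[CH:4]=[N:8]/C>>C[C@@H:4]1[O:1][N:5]=[CH:6][N:8]1C`. C6 bonds to N8 and O1 bonds to C4, so two bonds form and a five-membered ring closes through C6, N5, O1, C4 and N8. The changed group stands on C6, an atom that gains a bond, at one end of the new bond C6-N8. O1, at one end of the other new bond, lies two bonds away from C6, with N5 between them.

Three questions are open. What happens to the barrier when vinyl takes the place of hydrogen? What do the two new bonds look like at each transition state? And where does each reaction end?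

The barrier comes first. For the energies, barriers are counted from the separated molecules; unless something else is named they are given in electronic energy, in the gas phase, at ωB97M-V/def2-TZVP//B3LYP-D3(BJ)/def2-SVP. In the calculation, going from the hydrogen member to the vinyl member lowers the barrier in electronic energy above the separated molecules at ωB97M-V/def2-TZVP//B3LYP-D3(BJ)/def2-SVP in the gas phase by 3.9 kcal/mol, from 13.0 kcal/mol to 9.1 kcal/mol.

Where on the path do the two transition states stand? Bond orders enter here, and bond orders are Wiberg bond orders in the IAO basis, at B3LYP-D3(BJ)/def2-SVP. For the position along the path, the transition state is early in both members.

How long is the bond at the carbon that carries the change? The next bond to ask about is C6-N8. The hydrogen member shows C6-N8 measuring 2.00 Å at the transition state of the hydrogen member, and the vinyl member shows C6-N8 measuring 2.03 Å at the transition state of the vinyl member.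

Then comes O1-C4, where O1 stands two bonds from C6. How long is this second new bond in each member? O1-C4 at the transition state of the hydrogen member, 2.57 Å, is longer than that bond at the transition state of the vinyl member, 2.52 Å.

How is the change in bond order shared between the two new bonds across the pair? On this point, the two members are about the same in the share of its change in bond order that C6-N8 has made and the share of its change in bond order that O1-C4 has made, all at the transition state.

Where does each reaction end? Both products hold the five-membered ring, with C6 doubly bonded to N5: `C[C@@H]1ON=CN1C` for the hydrogen member and `C=CC1=NO[C@H](C)N1C` for the vinyl member. As computed, the reaction energy in electronic energy between the separate, relaxed molecules of the two sides at ωB97M-V/def2-TZVP//B3LYP-D3(BJ)/def2-SVP in the gas phase for the hydrogen member, -45.1 kcal/mol, and that for the vinyl member, -44.3 kcal/mol, are about the same.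

How far does the effect on the barrier hang on the method? Here the calculation finds that the barrier in electronic energy above the separated molecules at B3LYP-D3(BJ)/def2-SVP in the gas phase for the vinyl member, 4.8 kcal/mol, is lower than that for the hydrogen member, 9.1 kcal/mol.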